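How does this allylic cyanate become its isocyanate, and how high is the climb on the way?

Good question, so let us take it slowly. Start with the groups around the reacting atoms in `CC(=O)c1ccc(/[CH:7]=[CH:4]/[CH2:1][O:2][C:8]#[N:6])cc1>>CC(=O)c1ccc([C@H:7]([CH:4]=[CH2:1])[N:6]=[C:8]=[O:2])cc1`. C1 is a methylene carbon bonded to O2, and O2 carries the cyano group, in which C8 is triple-bonded to N6. C1 is also joined to C4, and C4 is double-bonded to C7. C7 carries a benzene ring, and an acetyl group stands para to C7 on that ring.

As drawn, N6-C7 forms and O2-C1 breaks. C1-C4 rises to a double bond and C4-C7 drops to a single bond. C8-O2 rises to a double bond, and N6-C8 drops to a double bond.

The step drawn here, read from left to right, is a [3,3]-sigmatropic rearrangement of an allylic cyanate or thiocyanate to an isocyanate or isothiocyanate.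

The forecaster reasoned from these structures that the strong carbon-oxygen double bond of the isocyanate would outweigh the weak allylic carbon-oxygen single bond. It concluded that the step should be clearly downhill and should reach its transition state early. The forecaster thought that the aryl ring on C7 would delocalize positive charge as O2-C1 loosened. It reasoned that N6 would be only weakly nucleophilic, so N6-C7 should lag O2-C1. It expected one concerted passage through a single transition state with no intermediate. The forecaster judged the cyanate-to-isocyanate change to be facile and expected the benzylic position of C7 to lower the barrier further.

Now the calculation. Unless the sentence names something else, read every energy as electronic energy at B3LYP-D3(BJ)/def2-SVP in the gas phase and every barrier as measured from the minimum at the reactant end of the path. By bond order is meant the Wiberg bond order in the IAO basis, by charge the IAO charge.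

Where along the path does the transition state lie? The transition state is reached at 32% of the stretch of the path in which the bonds change. The blind forecast that the transition state would be early does not hold: early or late is judged here by the bond orders: on average the two forming and breaking bonds have come 40% of their way at the transition state (early under 40%, late over 60%), which makes it central; the place on the way, in per cent of the stretch, is a second measure. The blind forecast that the path would run in one stage holds: the path has a single stage.

How high is the climb? The calculation gives an 18.4 kcal/mol barrier at ωB97M-V/def2-TZVP//B3LYP-D3(BJ)/def2-SVP in the gas phase, in electronic energy, above the minimum at the reactant end of the path. The path itself has a 13.4 kcal/mol barrier at B3LYP-D3(BJ)/def2-SVP in the gas phase, in electronic energy, above the minimum at the reactant end of the path. The blind forecast of 22.0 kcal/mol for the barrier in electronic energy above the minimum at the reactant end of the path at B3LYP-D3(BJ)/def2-SVP in the gas phase turned out 8.6 kcal/mol too high.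

Do O2-C1 and N6-C7 change together or one after the other? The blind forecast that O2-C1 would change before N6-C7 along the path holds: along the path O2-C1 changes before N6-C7. O2-C1 reaches half of its change at 23% of the stretch of the path in which the bonds change. N6-C7 reaches half of its change at 66% of that stretch. O2-C1 is further along than N6-C7 at the transition state.

Turning to N6-C7 and O2-C1 on the far side of the transition state, 49% into the stretch of the path in which the bonds change, the electronic energy at B3LYP-D3(BJ)/def2-SVP in the gas phase stands at 11.7 kcal/mol above the minimum at the reactant end of the path; N6-C7 is 2.28 Å long (bond order 0.28), O2-C1 is 2.35 Å long (0.15). Then, for N6-C7 and O2-C1 again, 100% into that stretch the energy stands at -12.4 kcal/mol; N6-C7 is 1.52 Å long (bond order 0.88), O2-C1 is 2.89 Å long (0.01).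

At 100% of that stretch the path is not yet at its end: the energy there lies 13.4 kcal/mol above the minimum at the product end of the path. In the calculation, the step has a -25.8 kcal/mol reaction energy at B3LYP-D3(BJ)/def2-SVP in the gas phase, in electronic energy, between the minima at the two ends of the path.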